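From `N#Cc1ccc([C@@:3]2(c3ccccc3)[CH2:7][C:2](=O)[O:9]2)cc1>>N#Cc1ccc([C:3](c2ccccc2)=[CH2:7])cc1.O=[C:2]=[O:9]`, the bonds that have to break are C7-C2 and C3-O9. The step drawn here, read from left to right, is a loss of carbon dioxide from a beta-lactone ([2+2] cycloreversion to an alkene).

The reactant, `N#Cc1ccc([C@@:3]2(c3ccccc3)[CH2:7][C:2](=O)[O:9]2)cc1`, is a beta-lactone with a four-membered ring. In that ring C3 is bonded to C7 and O9, and C2 is bonded to C7 and O9. C2 is the carbonyl carbon of the lactone: besides C7 and O9 it carries a doubly bonded oxygen that has no label. C7 is a methylene carbon with two hydrogens. C3 carries two aryl groups, a phenyl ring and a benzene ring with a cyano group para to C3, and it is drawn as a stereocentre.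

Two molecules stand on the product side. One is carbon dioxide, `O=[C:2]=[O:9]`, built from C2, O9 and the carbonyl oxygen; here O9-C2 rises to a double bond, and C2 has a double bond to each oxygen. The other is the alkene `[CH2:7]=[C:3](c1ccccc1)c1ccc(C#N)cc1`, in which C7-C3 rises to a double bond. Each of these double bonds joins atoms that a single bond already joined in the ring, and no pair of atoms unbonded in the reactant is bonded in the products. In the alkene C3 bears both aryl groups and C7 is the terminal methylene end, and the stereocentre drawn at C3 is gone.

The comparison is of electronic energies in the gas phase; each reaction energy is taken between the separate, relaxed molecules of the two sides; the two levels differ in how the energy is computed, not in the structures: the geometries are those of B3LYP-D3(BJ)/def2-SVP. From B3LYP-D3(BJ)/def2-SVP to ωB97M-V/def2-TZVP this step's reaction energy goes from -12.5 kcal/mol to -11.1 kcal/mol: the reaction energy shifts by +1.4 kcal/mol. Within the class, over 172 counted steps, the shift has its median at +1.2 kcal/mol; +0.3 kcal/mol to +1.7 kcal/mol holds eight of ten; this step, one of those counted, lies inside that span. For a further step of this class, add 1.2 kcal/mol to the value at B3LYP-D3(BJ)/def2-SVP, and the result estimates that step's reaction energy at ωB97M-V/def2-TZVP; 0.9 kcal/mol is the margin, as far as that span reaches from the median; what the margin covers is the shift's spread among the counted steps, not the error of either level. On this step: -12.5 kcal/mol plus 1.2 kcal/mol gives -11.3 kcal/mol; the value computed at ωB97M-V/def2-TZVP is -11.1 kcal/mol, a gap of 0.2 kcal/mol, inside the margin.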